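`CC[C:4](/[CH:3]=[CH:5]\[CH:8]=[CH2:9])=[CH2:6]`

An ethyl group on C4 is the one substituent on the reacting chain of `CC[C:4](/[CH:3]=[CH:5]\[CH:8]=[CH2:9])=[CH2:6]>>CC[C:4]1=[CH:3][CH:5]=[CH:8][CH2:9][CH2:6]1`. As drawn, from left to right, this step is a 6 pi electrocyclic ring closure.

What does the reactant hold? Its six reacting carbons run in the order C6, C4, C3, C5, C8, C9, and double and single bonds alternate along them. C4-C6, C5-C3 and C9-C8 are drawn double; C3-C4 and C8-C5 are drawn single. The double bond C5-C3 is drawn cis, with C4 and C8 on the same side of it.

What does each of these atoms bear? C6 and C9 are the two ends of the chain, both methylene ends with two hydrogens each. C4, next to C6, bears the ethyl group and no hydrogen. C3, C5 and C8 bear one hydrogen each, and C8 stands next to C9.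

Which sigma bond is new? One bond forms: C9-C6 joins the two methylene ends. No bond breaks.

What becomes of the three drawn double bonds? C4-C6 drops to a single bond, C5-C3 drops to a single bond, and C9-C8 drops to a single bond. In the same step C3-C4 rises to a double bond and C8-C5 rises to a double bond.

What is new in the product? The product `CC[C:4]1=[CH:3][CH:5]=[CH:8][CH2:9][CH2:6]1` is a cyclohexadiene, a six-membered ring with C6 and C9 as two neighbouring methylene groups. The ethyl group stays outside the ring, on C4, which now has its double bond to C3.

Geometries from B3LYP-D3(BJ)/def2-SVP; on them electronic energies in the gas phase, barriers from the reactant at its lowest located minimum. The barrier of this step: 28.6 kcal/mol at M06-2X/def2-TZVP; 28.1 kcal/mol at ωB97M-V/def2-TZVP; the move, -0.5 kcal/mol. For that change the class's median is -0.4 kcal/mol over 171 steps computed alike; eight of ten lie between -1.0 kcal/mol and +0.2 kcal/mol; this step lies inside that span. Between M06-2X/def2-TZVP and ωB97M-V/def2-TZVP the class's median move is small, -0.4 kcal/mol: on a next step of this class computed alike it is the allowance that counts: 0.6 kcal/mol around the barrier at M06-2X/def2-TZVP with the median added, as in eight of ten or more of these steps. For this step too the sum came within the allowance: 28.2 kcal/mol, 0.1 kcal/mol from its barrier at ωB97M-V/def2-TZVP; with nothing added the two barriers lie 0.5 kcal/mol apart; this step is itself among the 171 steps counted.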